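In `Brc1ccc(/[CH:8]=[CH:9]\[O:1][CH2:3][CH:5]=[CH2:4])cc1` the oxygen O1 links two alkene units. On one side stands the vinyl pair C9 and C8, with the bromophenyl ring on C8 and only hydrogen besides oxygen on C9. On the other side stands the allyl chain C3, C5, C4, which carries nothing but hydrogen.

What has to happen to reach `Brc1ccc([C@H:8]([CH2:4][CH:5]=[CH2:3])[CH:9]=[O:1])cc1`? C8-C4 forms and O1-C3 breaks. C9-O1 rises to a double bond and C8-C9 drops to a single bond. In the allyl part C3-C5 rises to a double bond and C5-C4 drops to a single bond. At the transition state the reacting atoms form a ring of six atoms in a chair shape.

How high should the climb be? The forecaster reasoned that the bromophenyl group is conjugated with the enol ether double bond and that this stabilisation would go as C8 becomes tetrahedral. It reasoned that partial radical or cation character at C8 could spread into the ring at the saddle point and would partly make up for that. On balance a barrier somewhat under that of the unsubstituted parent was expected.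

How much energy should be released? The forecaster thought that a strong carbonyl group and a new carbon-carbon bond would pull the step markedly down. It expected the lost conjugation and the branched benzylic centre to trim that gain.

A convention comes before any value: unless something else is named, an energy here is an electronic energy at ωB97M-V/def2-TZVP on geometries from B3LYP-D3(BJ)/def2-SVP in the gas phase, and a barrier is counted from the reactant at its lowest located minimum. The calculation finds a 31.3 kcal/mol barrier in electronic energy above the reactant at its lowest located minimum at ωB97M-V/def2-TZVP//B3LYP-D3(BJ)/def2-SVP in the gas phase. On the height of the climb, the blind forecast of 27.0 kcal/mol for the barrier in electronic energy above the reactant at its lowest located minimum at ωB97M-V/def2-TZVP//B3LYP-D3(BJ)/def2-SVP in the gas phase lies 4.3 kcal/mol under the calculated value.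

The two sides of the reaction are separated by a reaction energy of -15.2 kcal/mol in electronic energy between the separate, relaxed molecules of the two sides at ωB97M-V/def2-TZVP//B3LYP-D3(BJ)/def2-SVP in the gas phase. The blind forecast of -16.0 kcal/mol for the reaction energy in electronic energy between the separate, relaxed molecules of the two sides at ωB97M-V/def2-TZVP//B3LYP-D3(BJ)/def2-SVP in the gas phase lies 0.8 kcal/mol under the calculated value and counts as a hit.

Does the starting point of the count matter? The same saddle point also has a 31.3 kcal/mol barrier in electronic energy above the minimum at the reactant end of the path at ωB97M-V/def2-TZVP//B3LYP-D3(BJ)/def2-SVP in the gas phase.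

What do the other kinds of energy do to the value? Going from electronic energy to electronic energy with zero-point energy at B3LYP-D3(BJ)/def2-SVP in the gas phase lowers the barrier, counted from the reactant at its lowest located minimum, by 1.4 kcal/mol. With that correction the computed value is a 30.0 kcal/mol barrier in electronic energy with zero-point energy above the reactant at its lowest located minimum at ωB97M-V/def2-TZVP//B3LYP-D3(BJ)/def2-SVP in the gas phase. Thermal terms come next, and they lead to a 29.5 kcal/mol barrier in enthalpy above the reactant at its lowest located minimum at ωB97M-V/def2-TZVP//B3LYP-D3(BJ)/def2-SVP in the gas phase. The free energy follows as a 31.7 kcal/mol barrier in free energy (harmonic, 1 atm) above the reactant at its lowest located minimum at ωB97M-V/def2-TZVP//B3LYP-D3(BJ)/def2-SVP in the gas phase. With the low modes handled differently, the result is a 31.0 kcal/mol barrier in free energy (low modes after Grimme, 1 atm) above the reactant at its lowest located minimum at ωB97M-V/def2-TZVP//B3LYP-D3(BJ)/def2-SVP in the gas phase.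

The standard state of a free energy names the reference concentration or pressure at which every species is counted. At the molar standard state the optimised structures yield a 31.7 kcal/mol barrier in free energy (harmonic, 1 M) above the reactant at its lowest located minimum at ωB97M-V/def2-TZVP//B3LYP-D3(BJ)/def2-SVP in the gas phase.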